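`C[S@:9]([CH2:4][C:8](C=O)=[CH2:5])=[O:3]>>C[S:9][O:3][CH2:5][C:8](C=O)=[CH2:4]`

`C[S@:9]([CH2:4][C:8](c1ccc(Cl)cc1)=[CH2:5])=[O:3]>>C[S:9][O:3][CH2:5][C:8](c1ccc(Cl)cc1)=[CH2:4]`

Each of the two reactions drawn here, read from left to right, is a [2,3]-sigmatropic rearrangement of an allylic sulfoxide or selenoxide (the Mislow-Evans type).

One group separates the two structures: C8 carries a formyl group in the formyl member and a 4-chlorophenyl group in the 4-chlorophenyl member. The formyl group is joined to C8 through its carbonyl carbon, the 4-chlorophenyl group through the ring carbon opposite the chlorine. All other atoms are common to both. S9 is a sulfoxide sulfur bearing a methyl group, the oxygen O3 and the methylene carbon C4. C4 is bonded to C8, and C8 is doubly bonded to the terminal methylene carbon C5. In both members C5-O3 forms and C4-S9 breaks. C8-C4 rises to a double bond, C5-C8 drops to a single bond, and S9-O3 drops to a single bond. The reacting atoms S9, O3, C5, C8 and C4 form a ring of five atoms at the transition state. C8 is a member of that ring, and neither of the two bonds that form or break ends on it; each of its neighbours C4 and C5 carries one of them. Each product is an allylic sulfenate ester: the methyl-bearing sulfur S9 is bonded to O3, O3 to C5, and C5 to C8, which holds the varied group and a double bond to the methylene carbon C4.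

The kind of energy and the level stay the same throughout: electronic energy, at B3LYP-D3(BJ)/def2-SVP; the two barriers have the same kind of zero: the reactant at its lowest located minimum; the energies in both media rest on the geometries optimised in the gas phase; which barrier is the lower is said only for gaps over 1.0 kcal/mol.

The formyl member comes to a barrier of 13.2 kcal/mol in the gas phase, the 4-chlorophenyl member to one of 13.8 kcal/mol, a gap of 0.6 kcal/mol: too close to call.

In a conductor-like polarizable continuum model of acetonitrile the calculation gives 15.0 kcal/mol for the formyl member and 16.7 kcal/mol for the 4-chlorophenyl member: the formyl member has the lower barrier, by 1.7 kcal/mol.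

The barriers move by +1.8 kcal/mol for the formyl member and by +2.9 kcal/mol for the 4-chlorophenyl member between the gas phase and the conductor-like model of acetonitrile; the gap between the two, counted as the 4-chlorophenyl member's barrier less the formyl member's, changes from +0.6 kcal/mol to +1.7 kcal/mol, by 1.1 kcal/mol.

Across 155 counted pairs of 130 reactions in this class, 2.7 kcal/mol is the median size of a barrier's move and 0.5 kcal/mol that of a gap's; eight of ten gaps move by 1.4 kcal/mol or less; of the 99 pairs with a called gap in the gas phase the order is the same in the conductor-like model of acetonitrile for 83, the other way round for none and too close to call for 16; this pair is among those counted.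

With a further pair of the class in view, the gap in the conductor-like model of acetonitrile is usually found within 1.4 kcal/mol of the gap in the gas phase; against a gap's 0.5 kcal/mol, a barrier's own median move is 2.7 kcal/mol: twice as much or more; these numbers are on the change of medium alone, not on how true the continuum model is.

This pair's own move of the gap, 1.1 kcal/mol, lies within the 1.4 kcal/mol that covers eight cases of ten; and an order that cannot be called in the gas phase is called in the conductor-like model of acetonitrile: the lower barrier is the formyl member's.

How often such an estimate holds was counted on some computed cases of the class; for further cases it may hold less often.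

A basis as small as def2-SVP describes oxidised sulfur poorly. Outside that comparison, on the same geometries, the more reliable ωB97M-V/def2-TZVP gives gas-phase barriers of 24.2 kcal/mol for the formyl member and 26.5 kcal/mol for the 4-chlorophenyl member. By those values the formyl member has the lower barrier.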